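The reaction as drawn for the ethyl member is `CC[N:1]=[N+:8]=[N-:3].N#C[C:6](C#N)=[CH2:2]>>CC[N:1]1[N:8]=[N:3][C:6](C#N)(C#N)[CH2:2]1`. The 3-cyanophenyl member starts from `N#Cc1cccc(N=[N+]=[N-])c1` and meets the same partner, `C=C(C#N)C#N`.

What can a careful reader take from these drawings alone? The azide nitrogen N1 carries the ethyl group in one member and, in the other, a benzene ring with a cyano group meta to that nitrogen. N8 bears the formal positive charge and N3, at the far end of the chain, the formal negative charge. In the partner, C2 is a methylene end and C6 carries two cyano groups. Two bonds form, N1-C2 and N3-C6, and C2-C6 and N1-N8 each drop to a single bond. The product of either member is a five-membered ring. The one change sits directly on N1, an atom that gains a bond.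

What has to be known beyond that? How high is the barrier in each member? Does the group on N1 touch N1-C2 alone, or N3-C6 as well, at the other end of the chain? How evenly do the two new bonds form, and where does each reaction end? A drawing settles the connections and stops there.

Energies need a stated basis. Unless something else is named, an energy here is an electronic energy at ωB97M-V/def2-TZVP on geometries from B3LYP-D3(BJ)/def2-SVP in the gas phase and a barrier is counted from the separated molecules. What, then, does the exchange of the group on N1 do to the barrier? Going from the ethyl member to the 3-cyanophenyl member raises the barrier in electronic energy above the separated molecules at ωB97M-V/def2-TZVP//B3LYP-D3(BJ)/def2-SVP in the gas phase by 5.2 kcal/mol, from 12.1 kcal/mol to 17.3 kcal/mol.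

That figure concerns energy alone, and the saddle points still have to be examined. They need a yardstick of their own: by bond order is meant the Wiberg bond order in the IAO basis, at B3LYP-D3(BJ)/def2-SVP. Where on the path do the two saddle points stand? The transition state is early in both members.

The group stands on N1. The next bond to ask about is N1-C2, and then N3-C6. Has either bond moved from one member to the other? The two members are about the same in the mean share of their change in bond order that the two forming bonds have made, the share of its change in bond order that N1-C2 has made and the share of its change in bond order that N3-C6 has made, all at the transition state. Within the ethyl member, which of the two new bonds has come further? N1-C2 is further along than N3-C6 at the transition state of the ethyl member.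

How evenly do the two bonds change in each member? The synchronicity at the transition state of the 3-cyanophenyl member, 0.72, is larger than that at the transition state of the ethyl member, 0.64.

A sceptic also wants the end of the path as well as its summit. Where does each reaction finish? The reaction energy in electronic energy between the separate, relaxed molecules of the two sides at ωB97M-V/def2-TZVP//B3LYP-D3(BJ)/def2-SVP in the gas phase for the 3-cyanophenyl member, -19.7 kcal/mol, is higher than that for the ethyl member, -22.7 kcal/mol.

One check remains: what barriers come from the method that supplied the geometries? The barrier in electronic energy above the separated molecules at B3LYP-D3(BJ)/def2-SVP in the gas phase for the ethyl member, 7.4 kcal/mol, is lower than that for the 3-cyanophenyl member, 12.3 kcal/mol.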